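`C[CH:7](C)[CH:4](N)[C:2](N)(O)[OH:9]`

Let us look first at what sits on the atoms. C2 carries an amino group and two hydroxyl groups, and O9 is the oxygen of one of those hydroxyl groups. Next to it stands C4, which carries an amino group, one hydrogen and an isopropyl group joined through C7. We write the step on the board as `C[CH:7](C)[CH:4](N)[C:2](N)(O)[OH:9]>>C[CH:7](C)[C:2](N)(O)[CH:4](N)[OH:9]`. Reading the two sides against each other, C2-C7 forms and C4-O9 forms, while C4-C7 breaks and C2-O9 breaks. The isopropyl group and the hydroxyl group of O9 trade places across C2 and C4, and on the right C2 holds the isopropyl group, an amino group and a hydroxyl group. The reacting atoms form a ring of four atoms at the transition state.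

What would one expect from these structures alone? The forecaster reasoned that C2-O9 would be weak and easily lengthened. The forecaster pictured the departure of O9 pushing C7 across onto C2. It expected C4, with its amino group, to accept O9 readily once C7 had largely left. The forecaster concluded that C4-C7 would change before C4-O9. That lag was expected to give the path two stages. The forecaster judged the two ends to be of similar stability, so the transition state should lie central. The forecaster argued that such an exchange would be costly for a neutral molecule, and it guessed a figure for the barrier on that ground alone.

Now we turn to the calculation and fix our terms: the level is B3LYP-D3(BJ)/def2-SVP in the gas phase and the energies are given in electronic energy, unless something else is named; a barrier is counted from the minimum at the reactant end of the path. Charges are IAO charges and bond orders are Wiberg bond orders in the IAO basis.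

We put our finger on C2-O9 and C4-C7. 26% into the stretch of the path in which the bonds change, the electronic energy at B3LYP-D3(BJ)/def2-SVP in the gas phase stands at 43.5 kcal/mol above the minimum at the reactant end of the path; C2-C7 is 2.53 Å long (bond order 0.01), C4-O9 is 2.48 Å long (0.01), C4-C7 is 1.61 Å long (0.94), C2-O9 is 2.10 Å long (0.50).

Where does the transition state lie? The transition state comes at 63% of the stretch of the path in which the bonds change. The blind forecast that the transition state would be central holds: the four forming and breaking bonds have made 53% of their change in bond order at the transition state, on average: by that measure (under 40% early, over 60% late) it is central; where it lies on the way, in per cent of the stretch, is another measure.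

How high is the saddle? The calculation comes to a barrier of 99.3 kcal/mol in electronic energy above the minimum at the reactant end of the path at ωB97M-V/def2-TZVP//B3LYP-D3(BJ)/def2-SVP in the gas phase. The path's own figure is a barrier of 94.7 kcal/mol in electronic energy above the minimum at the reactant end of the path at B3LYP-D3(BJ)/def2-SVP in the gas phase. The blind forecast of 45.0 kcal/mol for the barrier in electronic energy above the minimum at the reactant end of the path at B3LYP-D3(BJ)/def2-SVP in the gas phase lies 49.7 kcal/mol under the calculated value.

Now C4-O9 and C2-C7, the two bonds that form. 74% into the stretch of the path in which the bonds change, the electronic energy at B3LYP-D3(BJ)/def2-SVP in the gas phase stands at 85.9 kcal/mol above the minimum at the reactant end of the path; C2-C7 is 2.28 Å long (bond order 0.43), C4-O9 is 1.83 Å long (0.59), C4-C7 is 2.33 Å long (0.15), C2-O9 is 2.43 Å long (0.03). The point at 74% of that stretch is not the path's end: its energy stands 84.4 kcal/mol above the minimum at the product end of the path. The calculation gives a reaction energy of 1.5 kcal/mol in electronic energy between the minima at the two ends of the path at B3LYP-D3(BJ)/def2-SVP in the gas phase.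

Do the bonds change together or one after the other? Along the path C2-O9 changes before C4-C7, along the path C4-O9 lags behind C2-O9 and along the path C2-C7 lags behind C2-O9. Next, C4-C7 set beside C4-O9. The blind forecast that C4-C7 would change before C4-O9 along the path has the numbers leaning in its favour: they put C4-C7 ahead, though not by enough on every measure for a firm call. As for the shape of the whole path, the forecast that the path would run in two stages does not hold: the path runs in one stage.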